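The forecaster pictured the two hydrogens on neighbouring carbons leaving as a pair through a ring of four reacting atoms. The structures set the task. In the reactant `COC[C@H:9](C#N)[CH3:7]`, C9 carries H9, the cyano group, the methoxymethyl group and the methyl carbon C7, which carries H7. The products are `COC[C:9](C#N)=[CH2:7]` and `[H][H]`. As drawn, C9-H9 breaks, C7-H7 breaks, H9-H7 forms, and C9-C7 rises to a double bond.

The forecaster reasoned that the small ring would give poor orbital overlap while both bonds from carbon to hydrogen stretch, so that the barrier should be very high. It reasoned that the cyano group on C9 would conjugate with the emerging double bond, and that this should take something off the barrier of a bare alkane. To the forecaster the ether oxygen could add only a weak inductive effect. The forecaster thought that trading two bonds from carbon to hydrogen for dihydrogen and a pi bond would cost energy, and that this cost should push the transition state toward the product side. It expected a late transition state, with C7-H7 well stretched and H9-H7 already close to its final length.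

The geometry comes before any energy. At the start the calculation places C9-H9 at 1.10 Å at the reactant end of the path and C7-H7 at 1.10 Å. For the saddle point the calculation gives H9-H7 at 1.06 Å and C9-H9 at 1.63 Å and C7-H7 at 1.38 Å at the transition state. The dihydrogen that leaves has H9-H7 at 0.76 Å at the product end of the path. The two breaking bonds can be set side by side: C9-H9 at the transition state, 1.63 Å, is longer than C7-H7, 1.38 Å.

Lengths alone leave open how far each bond has changed, and bond orders address that question. A word on definitions: the bond orders are of Wiberg's kind, in the IAO basis and the charges are IAO charges, at B3LYP-D3(BJ)/def2-SVP. By the calculation, C9-H9 stands at 88% of its change in bond order at the transition state, and C7-H7 stands at 55% of its change in bond order. For the new bond, H9-H7 stands at 20% of its change in bond order. Over all of them, on average the three forming and breaking bonds stand at 55% of their change in bond order. The bond between the two carbons shows a C9-C7 bond order of 1.01. On the sequence of the two breaking bonds, along the path C7-H7 lags behind C9-H9. As to the form of the profile, the path runs in one stage.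

The charges tell where the electrons sit on the four reacting atoms. The calculation starts with H9 with a charge of 0.16 e at the reactant end of the path and H7 with a charge of 0.15 e. At the saddle point it gives H9 with a charge of 0.34 e at the transition state and H7 with a charge of 0.07 e. The carbon that bears the cyano group goes from C9 with a charge of -0.12 e at the reactant end of the path to C9 with a charge of -0.26 e at the transition state.

What remains is the height of the saddle point. The convention is this: unless something else is named, an energy here is an electronic energy at ωB97M-V/def2-TZVP on geometries from B3LYP-D3(BJ)/def2-SVP in the gas phase, and a barrier is counted from the minimum at the reactant end of the path. The calculation gives a barrier of 108.9 kcal/mol in electronic energy above the minimum at the reactant end of the path at ωB97M-V/def2-TZVP//B3LYP-D3(BJ)/def2-SVP in the gas phase. Across the whole step it gives a reaction energy of 39.2 kcal/mol in electronic energy between the minima at the two ends of the path at ωB97M-V/def2-TZVP//B3LYP-D3(BJ)/def2-SVP in the gas phase.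

The verdicts can now be taken item by item. On the barrier, the blind forecast of 115.0 kcal/mol for the barrier in electronic energy above the minimum at the reactant end of the path at ωB97M-V/def2-TZVP//B3LYP-D3(BJ)/def2-SVP in the gas phase came out 6.1 kcal/mol too high. On the new bond between the hydrogens, the blind forecast of 1.05 Å for H9-H7 at the transition state came out 0.01 Å too short, which counts as a hit. On the methyl carbon's breaking bond, the forecast of 1.50 Å for C7-H7 came out 0.12 Å too long, which counts as a hit. On the position of the transition state, the blind forecast that the transition state would be late does not hold: this is a central transition state.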